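`C[CH:9]([C:1]#N)[CH:8](N)[CH:2]=O`

A cyano group and a methyl group sit on C9, and an amino group and a formyl group sit on the neighbouring C8, in the reaction `C[CH:9]([C:1]#N)[CH:8](N)[CH:2]=O>>C/[CH:9]=[CH:8]\N.N#[C:1][CH:2]=O`. A class means here the same pattern of bonds that form, break or change their order, between the same elements; its members are steps of two public data sets, computed anew. The reactant is a single neutral open-chain aldehyde. Its backbone runs from the methyl carbon through C9 and C8 to the formyl carbon C2, and the cyano carbon C1 stands as a branch on C9. C9 carries one hydrogen beside its methyl group, its cyano group and C8. C8 carries one hydrogen beside its amino group, C9 and C2. Each of these two carbons therefore has four single bonds. C2 bears a hydrogen and a double bond to oxygen, and C1 bears a triple bond to nitrogen. No atom of the reactant carries a formal charge. C1 and C2 share no bond in the reactant, and C9 and C8 lie between them. The reacting atoms are these four carbons. In the step, C2-C1 forms as a new carbon-carbon bond, C8-C2 breaks and C9-C1 breaks, while C8-C9 rises to a double bond. At the saddle point the reacting atoms form a ring of four atoms. The carbon-oxygen double bond, the carbon-nitrogen triple bond and the amino group appear unchanged on the product side, and every hydrogen stays on the carbon that bears it in the reactant. One molecule gives two. The products are the alkene `C/C=C\N`, with its methyl and amino groups drawn on the same side of the double bond, and `N#CC=O`, where the cyano group now stands on the formyl carbon. Geometries from B3LYP-D3(BJ)/def2-SVP; on them electronic energies in the gas phase, barriers from the minimum at the reactant end of the path. Between M06-2X/def2-TZVP and ωB97M-V/def2-TZVP this step's barrier moves by -0.1 kcal/mol: from 79.4 kcal/mol to 79.3 kcal/mol. Of its class 413 steps are computed alike: for them that move has a median of +0.6 kcal/mol, and eight of ten lie between -0.9 kcal/mol and +1.7 kcal/mol: this step lies inside that span. In eight of ten or more of these steps the class's median, added to the barrier at M06-2X/def2-TZVP, gave the barrier at ωB97M-V/def2-TZVP to within 1.5 kcal/mol: on a next step of the class computed alike allow for that much. This step's own sum, 80.0 kcal/mol, misses its barrier at ωB97M-V/def2-TZVP by 0.7 kcal/mol: within the allowance; without the median added the miss is 0.1 kcal/mol; this step is itself among the 413 steps counted.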